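Take the drawing as it stands: `C[C:6]#[N+:8][O-:3].FC(F)(F)Oc1ccc([C:9]#[N:2])cc1>>C[c:6]1[n:8][o:3][c:9](-c2ccc(OC(F)(F)F)cc2)[n:2]1`. On the left, C6 carries a methyl group and is joined by a triple bond to N8. N8 bears the formal positive charge and is joined to O3, which bears the formal negative charge. On the right, C9 is joined by a triple bond to N2, and C9 also carries a benzene ring. That ring has a trifluoromethoxy group at the para position.

As drawn, from left to right, this step is a 1,3-dipolar cycloaddition of a nitrile oxide to a nitrile.

The new bonds can be read straight off the labels: C6-N2 forms, and O3-C9 forms. The ring of the product runs C6, N8, O3, C9, N2 and back to C6. The left partner brings three of those atoms, C6, N8 and O3, and the right partner brings two, C9 and N2. The product as drawn has a five-membered ring, with the methyl group on one of its carbons and the substituted benzene ring on the other. C6 keeps its methyl group, C9 keeps its benzene ring, and the trifluoromethoxy group is drawn unchanged on both sides. Nothing on the methyl carbon or in the benzene ring is marked as reacting.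

What a synthetic chemist wants from the calculation is plain: how high the climb is, where along the path the top lies, and what the reaction energy is. Two conventions come in here. The level is B3LYP-D3(BJ)/def2-SVP in the gas phase and the energies are given in electronic energy, unless something else is named; a barrier is counted from the complex of the two partners. The bond orders are of Wiberg's kind, in the IAO basis and the charges are IAO charges.

The atoms to watch are C6 with N2 and O3 with C9. 4% into the stretch of the path in which the bonds change, the electronic energy at B3LYP-D3(BJ)/def2-SVP in the gas phase stands at 13.4 kcal/mol above the complex of the two partners; C6-N2 is 2.36 Å long (bond order 0.07), O3-C9 is 2.49 Å long (0.07).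

Where does the transition state lie? The transition state lies at 30% of the stretch of the path in which the bonds change.

How high does that point stand? The climb comes out as a barrier of 19.1 kcal/mol in electronic energy above the complex of the two partners at B3LYP-D3(BJ)/def2-SVP in the gas phase. Beside it stands a barrier of 20.0 kcal/mol in electronic energy above the complex of the two partners at ωB97M-V/def2-TZVP//B3LYP-D3(BJ)/def2-SVP in the gas phase.

How far have the two forming bonds come at that point, counted by bond order? The two forming bonds have made 22% of their change in bond order at the transition state, on average: by that measure (under 40% early, over 60% late) it is early; where it lies on the way, in per cent of the stretch, is another measure. Along the whole route, the path has a single stage.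

Turn again to C6-N2 and O3-C9. 99% into the stretch of the path in which the bonds change, the electronic energy at B3LYP-D3(BJ)/def2-SVP in the gas phase stands at 37.0 kcal/mol below the complex of the two partners; C6-N2 is 1.40 Å long (bond order 1.19), O3-C9 is 1.45 Å long (1.04).

At 99% of that stretch the path is not yet at its end: the energy there lies 11.5 kcal/mol above the minimum at the product end of the path. The step shows a reaction energy of -48.5 kcal/mol in electronic energy between the minima at the two ends of the path at B3LYP-D3(BJ)/def2-SVP in the gas phase.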